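`C1CC1[C:6]([CH:2]=[CH2:5])=[CH2:4].COC(=O)C[CH:8]=[O:1]`

I begin with the ring in which the bonds change. At the saddle point it holds six atoms: C5, C2, C6, C4, O1 and C8. The shape there is exo. These atoms belong to this reaction: `C1CC1[C:6]([CH:2]=[CH2:5])=[CH2:4].COC(=O)C[CH:8]=[O:1]>>COC(=O)C[C@@H:8]1[CH2:5][CH:2]=[C:6](C2CC2)[CH2:4][O:1]1`. As drawn, from left to right, this step is a hetero-Diels-Alder reaction of a diene with a heterodienophile.

Now I read the left side. The hydrocarbon carries a three-membered carbon ring on C6. C6 also holds the double bond to C4, and C2 holds the double bond to C5. The second molecule is an aldehyde, with a methylene between C8 and the ester group.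

Next I read across the arrow. Two bonds form: C5-C8 and C4-O1. C8-O1 drops to a single bond. C5-C2 and C6-C4 each drop to a single bond. C2-C6 rises to a double bond. The three-membered ring and the ester group stay as drawn.

Two questions are open. How high is the climb at the level of the geometry? How far does that number differ at other levels?

The saddle point and the minima on both sides were optimised at B3LYP-D3(BJ)/def2-SVP. The level is B3LYP-D3(BJ)/def2-SVP in the gas phase, the energies are given in electronic energy and a barrier is counted from the separated molecules, unless something else is named. I start there, and the climb comes out as a 17.0 kcal/mol barrier at B3LYP-D3(BJ)/def2-SVP in the gas phase, in electronic energy, above the separated molecules. Across the whole step the calculation has a -30.4 kcal/mol reaction energy at B3LYP-D3(BJ)/def2-SVP in the gas phase, in electronic energy, between the separate, relaxed molecules of the two sides.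

Now I go through the single points on those geometries, one level at a time.

Here I find a 25.0 kcal/mol barrier at B3LYP/6-31G(d)//B3LYP-D3(BJ)/def2-SVP in the gas phase, in electronic energy, above the separated molecules. For the whole step I note a -24.4 kcal/mol reaction energy at B3LYP/6-31G(d)//B3LYP-D3(BJ)/def2-SVP in the gas phase, in electronic energy, between the separate, relaxed molecules of the two sides. Set against B3LYP-D3(BJ)/def2-SVP, B3LYP/6-31G(d)//B3LYP-D3(BJ)/def2-SVP raises the barrier, counted from the separated molecules, by 8.0 kcal/mol; both barriers are in electronic energy in the gas phase.

I keep that basis set for the next level. The climb stands at a 16.7 kcal/mol barrier at B3LYP-D3(BJ)/6-31G(d)//B3LYP-D3(BJ)/def2-SVP in the gas phase, in electronic energy, above the separated molecules. The step comes with a -30.0 kcal/mol reaction energy at B3LYP-D3(BJ)/6-31G(d)//B3LYP-D3(BJ)/def2-SVP in the gas phase, in electronic energy, between the separate, relaxed molecules of the two sides. Set against B3LYP-D3(BJ)/def2-SVP, B3LYP-D3(BJ)/6-31G(d)//B3LYP-D3(BJ)/def2-SVP moves the barrier, counted from the separated molecules, by 0.3 kcal/mol: the two values count as about the same; both barriers are in electronic energy in the gas phase.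

Now I turn to another functional and another basis set. I write down a 15.5 kcal/mol barrier at PBE0-D3(BJ)/def2-SVP//B3LYP-D3(BJ)/def2-SVP in the gas phase, in electronic energy, above the separated molecules. Beside it goes a -39.1 kcal/mol reaction energy at PBE0-D3(BJ)/def2-SVP//B3LYP-D3(BJ)/def2-SVP in the gas phase, in electronic energy, between the separate, relaxed molecules of the two sides. Set against B3LYP-D3(BJ)/def2-SVP, PBE0-D3(BJ)/def2-SVP//B3LYP-D3(BJ)/def2-SVP lowers the barrier, counted from the separated molecules, by 1.5 kcal/mol; both barriers are in electronic energy in the gas phase.

I hold that functional and change the basis set. The climb reads as a 19.7 kcal/mol barrier at PBE0-D3(BJ)/def2-TZVP//B3LYP-D3(BJ)/def2-SVP in the gas phase, in electronic energy, above the separated molecules. The step carries a -33.6 kcal/mol reaction energy at PBE0-D3(BJ)/def2-TZVP//B3LYP-D3(BJ)/def2-SVP in the gas phase, in electronic energy, between the separate, relaxed molecules of the two sides. Set against B3LYP-D3(BJ)/def2-SVP, PBE0-D3(BJ)/def2-TZVP//B3LYP-D3(BJ)/def2-SVP raises the barrier, counted from the separated molecules, by 2.7 kcal/mol; both barriers are in electronic energy in the gas phase.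

I keep that basis set for the third functional. The calculation there has a 26.2 kcal/mol barrier at ωB97X-D/def2-TZVP//B3LYP-D3(BJ)/def2-SVP in the gas phase, in electronic energy, above the separated molecules. I set down a -29.3 kcal/mol reaction energy at ωB97X-D/def2-TZVP//B3LYP-D3(BJ)/def2-SVP in the gas phase, in electronic energy, between the separate, relaxed molecules of the two sides for the step. Set against B3LYP-D3(BJ)/def2-SVP, ωB97X-D/def2-TZVP//B3LYP-D3(BJ)/def2-SVP raises the barrier, counted from the separated molecules, by 9.2 kcal/mol; both barriers are in electronic energy in the gas phase.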